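Two bonds have to be made or broken here, and the drawing names them: `C[Si:8](C)(C)[N:6]1CC[C@H](CC#N)[C:5]1=[O:7]>>C[Si:8](C)(C)[O:7][C:5]1=[N:6]CC[C@@H]1CC#N`. Si8-O7 forms and Si8-N6 breaks. Two further bonds change order in the same step: N6-C5 rises to a double bond and C5-O7 drops to a single bond.

Look at the left side. The starting material, `C[Si:8](C)(C)[N:6]1CC[C@H](CC#N)[C:5]1=[O:7]`, is a lactam with a five-membered ring. Going round that ring from the nitrogen you pass two methylene carbons, then a carbon with one hydrogen and a cyanomethyl side chain, then the carbonyl carbon, which closes back onto the nitrogen. N6 carries the trimethylsilyl group, so this nitrogen has no hydrogen on it. C5 is the carbonyl carbon and O7 its oxygen.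

Now the right side, `C[Si:8](C)(C)[O:7][C:5]1=[N:6]CC[C@@H]1CC#N`. The same ring atoms are there, in the same order. Si8 is bonded to O7, O7 is singly bonded to C5, and C5 is double-bonded to N6, which now has its two ring neighbours and nothing else. That makes the product a cyclic silyl imidate. Nothing is added and nothing leaves: the two structures are isomers, both drawn neutral, with no formal charge on any atom. The trimethylsilyl group stays whole, its three methyl groups still on Si8. The cyano group, the side chain and the ring methylene carbons take part in no bond that changes. To a synthetic chemist this is a silyl group walking from nitrogen to oxygen within one molecule, while the carbonyl gives way to a carbon-nitrogen double bond in the ring. How high is the barrier for that walk?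

No structure was relaxed in a solvent: each number there rests on single points at the gas-phase geometries and is set against the gas phase; energies are electronic, at B3LYP-D3(BJ)/def2-SVP, the barrier counted from the minimum at the reactant end of the path; 0.5 kcal/mol or less counts as about the same.

For the passage of Si8 from N6 to O7, the calculation gives a barrier of 28.9 kcal/mol in the gas phase.

With the conductor-like model, acetonitrile raises the barrier by 0.8 kcal/mol; toluene raises it by 0.4 kcal/mol: the second counts as about the same as in the gas phase.

With SMD, acetonitrile raises the barrier by 0.1 kcal/mol; toluene leaves it unchanged to the tenth of a kcal/mol: both count as about the same as in the gas phase.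

The two continuum models part most for acetonitrile: SMD gives a barrier 0.7 kcal/mol lower than the conductor-like model.

By charge is meant the IAO charge.

The labelled atoms are Si8, the silicon of the trimethylsilyl group, N6, the ring nitrogen, C5, the ring carbon of the carbonyl, and O7, the carbonyl oxygen; at these atoms Si8-O7 forms, Si8-N6 breaks, N6-C5 rises to a double bond and C5-O7 drops to a single bond.

The labelled atoms bear about as much charge, whatever its sign, at the transition state as at the reactant end of the path.

Of every 100 steps computed alike whose labelled atoms bear about as much charge, signs aside, at the transition state, acetonitrile in the conductor-like model lowers the barrier in 51, leaves it about the same in 33 and raises it in 16: this step is one of the 16 with the higher barrier; in SMD acetonitrile leaves this step's barrier about the same.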